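Does it matter for this azide cycloaddition whether the chlorine sits ortho or para on the aryl ring?

Let us start from the reaction as drawn for the ortho case, the 2-chlorophenyl member: `Clc1ccccc1[N:5]=[N+:9]=[N-:4].O=C1OC(=O)[CH:8]=[CH:1]1>>O=C1OC(=O)[C@H:8]2[N:4]=[N:9][N:5](c3ccccc3Cl)[C@@H:1]12`. The para case, the 4-chlorophenyl member, differs only in its azide, `[N-:4]=[N+:9]=[N:5]c1ccc(Cl)cc1`. The aryl ring sits on N5, one of the two azide end atoms that gain a bond. N5 bonds to C1 and N4 bonds to C8, so two bonds form in the same step, and C1-C8 and N5-N9 each drop to a single bond. C1 and C8 are the two alkene carbons of the anhydride ring, and each stands next to a carbonyl group. The chlorine sits on no reacting atom and on no atom next to one. In the 2-chlorophenyl member it stands on the ring carbon beside the one that carries N5; in the 4-chlorophenyl member it stands on the ring carbon opposite that one.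

From the structures one would expect the para chlorine to act as a small drain on the azide, with the ring free to lie in the azide's plane. The forecaster reasoned that the ortho chlorine would pull on N5 a little more strongly through the bonds. It reasoned that the ortho chlorine would also twist the ring out of the azide plane, and that this would leave the azide's density more available for bond formation. The forecaster concluded that these two influences would cancel almost completely. It expected two barriers about the same, with a tiny gap and neither member ahead.

The setting, unless another is named: electronic energy, ωB97M-V/def2-TZVP//B3LYP-D3(BJ)/def2-SVP, the gas phase, with a barrier measured from the separated molecules. The blind forecast that the two barriers would come out about the same does not hold: the barrier in electronic energy above the separated molecules at ωB97M-V/def2-TZVP//B3LYP-D3(BJ)/def2-SVP in the gas phase for the 2-chlorophenyl member, 13.0 kcal/mol, is lower than that for the 4-chlorophenyl member, 16.3 kcal/mol. As for the size of the difference, the blind forecast of 0.5 kcal/mol for the gap between the two barriers in electronic energy above the separated molecules at ωB97M-V/def2-TZVP//B3LYP-D3(BJ)/def2-SVP in the gas phase came out 2.8 kcal/mol too small. Stated from one member to the other, the barrier in electronic energy above the separated molecules at ωB97M-V/def2-TZVP//B3LYP-D3(BJ)/def2-SVP in the gas phase of the 2-chlorophenyl member lies 3.3 kcal/mol below that of the 4-chlorophenyl member.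

Now look at each transition state, where the reacting atoms form a ring of five atoms. Bond orders are Wiberg bond orders in the IAO basis, at B3LYP-D3(BJ)/def2-SVP. The aryl ring stands on N5. The question opens with N5-C1, and then comes N4-C8 at the other end of the azide. N4-C8 at the transition state of the 2-chlorophenyl member, 2.08 Å, is longer than N5-C1, 2.03 Å. For comparison, N5-C1 at the transition state of the 4-chlorophenyl member, 2.05 Å, and N4-C8, 2.07 Å, are about the same. Across the pair, the two members are about the same in the N5-C1 distance, the N4-C8 distance, the share of its change in bond order that N5-C1 has made and the share of its change in bond order that N4-C8 has made, all at the transition state. Bond by bond, at the transition state of the 2-chlorophenyl member, N4-C8 and N5-C1 are about equally far along. N4-C8 and N5-C1 are about equally far along at the transition state of the 4-chlorophenyl member. Along the path, the transition state is central in both members.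

At the product end of the step, the reaction energy in electronic energy between the separate, relaxed molecules of the two sides at ωB97M-V/def2-TZVP//B3LYP-D3(BJ)/def2-SVP in the gas phase for the 2-chlorophenyl member, -26.1 kcal/mol, is lower than that for the 4-chlorophenyl member, -24.1 kcal/mol. One last pair of barriers comes from the method that supplied the geometries. The barrier in electronic energy above the separated molecules at B3LYP-D3(BJ)/def2-SVP in the gas phase for the 2-chlorophenyl member, 8.0 kcal/mol, is lower than that for the 4-chlorophenyl member, 10.4 kcal/mol.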